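Look at this reaction with me: `O=S(c1ccccc1)(Nc1nc(NC(=O)c2ccc(cc2)-[c:9]2[n:8][n:4][c:5]([n:7][n:1]2)C)n[nH]1)=O.[CH:3]1CC[CH:2]=1>>c1c(ccc(c1)C(=O)Nc1n[nH]c(NS(=O)(=O)c2ccccc2)n1)[C@:9]12[C@H:3]3CC[C@H:2]3[C@:5]([N:4]=[N:8]2)(C)[N:7]=[N:1]1`.

On seeing these structures the forecaster thought that the electron-poor tetrazine would act as the four-atom partner through its ring carbons C5 and C9. The double bond C2-C3 of the cyclobutene should then be the two-atom partner.

The drawing shows a cycloaddition of an alkene to a tetrazine, as far as the bicycle that still holds nitrogen.

How high should the barrier be? The forecaster reasoned that the alkene carbons of the cyclobutene would pyramidalize readily and that going over to the saturated ring would help. The forecaster judged this alkene poorly activated, with no donor groups on it. The forecaster judged the tetrazine only moderately activated. The aryl ring with its amide group should withdraw a little and should lower the acceptor orbital, while the methyl group should donate slightly. Disrupting the tetrazine ring should cost energy as well. The forecaster concluded with one figure for the barrier from these points.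

And what should you look for at the transition state? The forecaster expected both forming bonds to be long there. The forecaster reasoned that the two ring carbons differed, and that a slight imbalance should appear. The forecaster argued that a more advanced bond at the methyl-bearing C5 would let C9 stay planar and keep its conjugation with the aryl ring. The forecaster reasoned that electron density building in the ring could then delocalize into that aryl group. Pyramidalizing C9 too soon would cost this conjugation and would bring the aryl group closer to the cyclobutane framework. The forecaster expected C5-C2 to be somewhat shorter than C9-C3, by a small margin. The forecaster was given the drawings, the changing bonds, the method and what was asked, and no number.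

Now put the forecast aside and open the calculation.

A neural network potential named OrbMol v2 supplied both energies and geometries. The potential was trained to match ωB97M-V with def2-TZVPD. Geometries and energies both include a correction from a small network taught on similar steps at the potential's target DFT level.

Counting starts at the partners' complex, with gas-phase electronic energy.

So how high does the barrier lie? The calculation arrives at a barrier that comes to 14.7 kcal/mol. The start is one located arrangement of the partners, in one conformer, which need not be the lowest.

The blind forecast of 16.0 kcal/mol for the barrier came out 1.3 kcal/mol too high.

Set beside that climb, the whole step comes with an energy of reaction of -23.5 kcal/mol from one end of the path to the other.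

Next, you want to see the bonds themselves.

GFN2-xTB yielded charges and Wiberg bond orders.

The saddle point shows C9-C3 with a bond order of 0.28 at the transition state and C5-C2 with a bond order of 0.31. Within the cyclobutene you find C3-C2 with a bond order of 1.52. Around C9 the tetrazine ring has N1-C9 with a bond order of 1.22 and C9-N8 with a bond order of 1.24. Around C5 it has C5-N7 with a bond order of 1.22 and C5-N4 with a bond order of 1.23. The two nitrogen-nitrogen bonds come in with N7-N1 with a bond order of 1.55 and N8-N4 with a bond order of 1.54.

And what about charge on the two partners? The substrate has taken up electron density at the transition state, and the cyclobutene has given up electron density at the saddle point.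

Finally, how long are the forming bonds? Take the bond at the aryl-bearing carbon. The product has a C9-C3 length of 1.55 Å in the path's last minimum, and the saddle point has a C9-C3 length of 2.17 Å in the transition structure.

The guess of 2.28 Å for C9-C3 was 0.11 Å too long.

Now take the bond at the methyl-bearing carbon. The product has C5-C2 measuring 1.54 Å at the product end of the path, and the saddle point has C5-C2 of length 2.12 Å in the transition structure.

The guess of 2.21 Å for C5-C2 lay 0.09 Å too long.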